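In `N#Cc1cccc([N:3]=[N+:6]=[N-:7])c1.COC[C:4]#[CH:1]>>COC[c:4]1[n:7][n:6][n:3](-c2cccc(C#N)c2)[cH:1]1` two bonds have to be made, N3-C1 and N7-C4, and as drawn none has to be broken outright. N3 is the azide nitrogen that carries the aryl ring with its cyano group, and N7 is the outer end of the azide chain. C1 is the alkyne carbon with the hydrogen, and C4 is the alkyne carbon that carries the methoxymethyl group. The old triple bond C1-C4 becomes a ring bond. The product carries a new five-membered ring, and the aryl ring and the methoxymethyl group hang on it as substituents.

The step drawn here, read from left to right, is a 1,3-dipolar cycloaddition of an azide to an alkyne.

Anyone planning this step wants one number, the barrier, yet a single saddle point can be quoted with several. How high is it? Counted from what? And how much of the answer belongs to the method chosen?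

For everything below, unless the sentence names something else, read every energy as electronic energy at ωB97M-V/def2-TZVP on geometries from B3LYP-D3(BJ)/def2-SVP in the gas phase and every barrier as measured from the separated molecules. On that footing the calculation finds a barrier of 18.5 kcal/mol at ωB97M-V/def2-TZVP//B3LYP-D3(BJ)/def2-SVP in the gas phase, in electronic energy, above the separated molecules.

The separated molecules are one possible start. The path itself begins from a minimum, the complex of the two partners. Counting from that minimum, the same saddle point has a barrier of 22.7 kcal/mol at ωB97M-V/def2-TZVP//B3LYP-D3(BJ)/def2-SVP in the gas phase, in electronic energy, above the complex of the two partners.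

The gap between the two zeros can also be read at the level that produced the geometries. There, counted from the complex of the two partners the barrier in electronic energy at B3LYP-D3(BJ)/def2-SVP in the gas phase is 5.7 kcal/mol higher than counted from the separated molecules. The depth of the complex is no sharp number here: in a double-zeta basis close partners borrow each other's basis functions, and that lowers both the complex and the transition state by a few kcal/mol against the separated molecules.

Now hold the structures still and change only the method. One set of structures, the saddle point and the minima on both sides as optimised at B3LYP-D3(BJ)/def2-SVP, gives a barrier in electronic energy above the separated molecules in the gas phase of 12.5 kcal/mol at B3LYP-D3(BJ)/def2-SVP, 16.2 kcal/mol at B3LYP/6-31G(d), 21.2 kcal/mol at M06-2X/def2-TZVP, 18.3 kcal/mol at ωB97X-D/6-311+G(d,p) and 18.5 kcal/mol at ωB97M-V/def2-TZVP. Going through them one at a time, set against B3LYP-D3(BJ)/def2-SVP, B3LYP/6-31G(d)//B3LYP-D3(BJ)/def2-SVP raises the barrier, counted from the separated molecules, by 3.7 kcal/mol; both barriers are in electronic energy in the gas phase. Next, set against B3LYP-D3(BJ)/def2-SVP, M06-2X/def2-TZVP//B3LYP-D3(BJ)/def2-SVP raises the barrier, counted from the separated molecules, by 8.7 kcal/mol; both barriers are in electronic energy in the gas phase. Then, set against B3LYP-D3(BJ)/def2-SVP, ωB97X-D/6-311+G(d,p)//B3LYP-D3(BJ)/def2-SVP raises the barrier, counted from the separated molecules, by 5.8 kcal/mol; both barriers are in electronic energy in the gas phase.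

Where does the step end? The product is the ring drawn at the right of the arrow, and its energy against the starting minimum comes next. The step shows a reaction energy of -66.8 kcal/mol at B3LYP-D3(BJ)/def2-SVP in the gas phase, in electronic energy, between the minima at the two ends of the path. The calculation gives a reaction energy of -68.4 kcal/mol at ωB97M-V/def2-TZVP//B3LYP-D3(BJ)/def2-SVP in the gas phase, in electronic energy, between the minima at the two ends of the path.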